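`O=[C:8]([CH:4]=[N+:7]=[N-:5])[CH2:9]CC1CCC1`

Bonds to make and break: C9-C4 forms, C9-C8 breaks, C4-N7 breaks. In the same step C8-C4 rises to a double bond and N7-N5 rises to a triple bond.

The whole change, with labels: `O=[C:8]([CH:4]=[N+:7]=[N-:5])[CH2:9]CC1CCC1>>[N:5]#[N:7].O=[C:8]=[CH:4][CH2:9]CC1CCC1`.

Now the starting material, `[N-:5]=[N+:7]=[CH:4][C:8](=O)[CH2:9]CC1CCC1`, read from the nitrogen end. N5 is the terminal nitrogen and carries the formal minus charge. N7 is the central nitrogen, carries the formal plus charge, and is double-bonded to both N5 and C4. C4 carries one hydrogen, and its remaining bond is the single bond to C8. C8 is a ketone carbon: it has the oxygen as a double bond, C4 on one side and C9 on the other. C9 is a methylene, and its other neighbour is an unlabelled methylene, which in turn is attached to a ring carbon.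

The molecule has one ring, and that ring is a saturated four-membered carbocycle. It stands apart from the reacting atoms, with the unlabelled methylene as a spacer between it and C9.

Two products come out. One is `[N:5]#[N:7]`, molecular nitrogen, built from N5 and N7 and carrying no formal charges. The other is the ketene `O=C=CCCC1CCC1`.

Where does everything end up in the ketene? C8 keeps its oxygen and now has C4 as its only carbon neighbour. C4 keeps its hydrogen and now carries C9. The order along the chain has therefore changed: oxygen, C8, C4, C9 in the product, where the reactant had C4, C8, C9. The chain from C9 outward comes across intact, with the unlabelled methylene and the four-membered ring attached just as they were in the starting material.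

As drawn, this reaction is a Wolff rearrangement; a card of that class is counted over 56 such reactions that we have computed ourselves, each with a path that joins its two ends; all of them start from a diazoketone in which a primary carbon shifts (Wolff). The level is ωB97M-V/def2-TZVP//B3LYP-D3(BJ)/def2-SVP in the gas phase, the energies are electronic, and a barrier counts from the minimum at the reactant end of the path. The card's barriers have a median of 34.0 kcal/mol; eight of ten lie between 33.0 kcal/mol and 36.1 kcal/mol. With each member left out in turn, the median of the others misses its barrier by 1.0 kcal/mol on the mean and comes within two kcal/mol for 88% of them. Left out in its turn, this reaction is given 34.0 kcal/mol. The calculation gives a barrier of 33.4 kcal/mol. That lies inside the span of the card's middle eight tenths. The estimate is 0.6 kcal/mol too high; this miss is about as large as the card's mean error, 1.0 kcal/mol. At the saddle point, for C9-C4 eight of ten of the card's reactions have 2.20 Å to 2.24 Å, the card estimates 2.22 Å, and the calculation gives 2.23 Å; for C9-C8 eight of ten of the card's reactions have 1.59 Å to 1.64 Å, the card estimates 1.60 Å, and the calculation gives 1.59 Å; for C4-N7 eight of ten of the card's reactions have 2.11 Å to 2.23 Å, the card estimates 2.19 Å, and the calculation gives 2.17 Å. Judged by how far the bond changes have come, the transition state is early.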